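`CC(C)/[N:6]=[CH:5]/[O:3][C:7](C)=O>>CC(C)[N:6]([C:7](C)=O)[CH:5]=[O:3]`

`C[C:7](=O)[O:3]/[CH:5]=[N:6]/c1ccc([N+](=O)[O-])cc1>>C[C:7](=O)[N:6](c1ccc([N+](=O)[O-])cc1)[CH:5]=[O:3]`

Each of the two reactions drawn here, read from left to right, is a Mumm rearrangement.

The reacting core is shared by the isopropyl member and the 4-nitrophenyl member: an acetyl group bound through oxygen O3 to C5, a carbon that carries one hydrogen and stands in a double bond to nitrogen N6. C7 is the carbonyl carbon of the acetyl group, and it keeps its methyl group and its double-bonded oxygen in both reactions. In each reaction a new bond N6-C7 forms and the bond O3-C7 breaks, so the acetyl group ends on nitrogen. As drawn, C5-O3 rises to a double bond and C5-N6 drops to a single bond, while C5 keeps its hydrogen and becomes a formyl carbon.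

The one group that is changed stands directly on N6, a reacting atom that gains a bond. In the isopropyl member this group is the isopropyl group, joined to N6 through its secondary carbon. In the 4-nitrophenyl member it is a benzene ring joined to N6 through a ring carbon. That ring carries a nitro group on the ring carbon opposite, further off from the reacting atoms. Each product is an imide: N6 bears the acetyl group, the formyl group made up of C5 and O3, and the group of its member.

The zero of both barriers is the reactant at its lowest located minimum; electronic energy and the gas phase apply to every barrier here; gaps of 1.0 kcal/mol or less are left uncalled; one set of geometries, from B3LYP-D3(BJ)/def2-SVP, serves both levels.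

The isopropyl member comes to a barrier of 23.5 kcal/mol at B3LYP-D3(BJ)/def2-SVP, the 4-nitrophenyl member to one of 22.5 kcal/mol: the two lie 1.0 kcal/mol apart, too close to call.

At B3LYP-D3(BJ)/def2-TZVP one finds a barrier of 23.2 kcal/mol for the isopropyl member and of 22.1 kcal/mol for the 4-nitrophenyl member: the two lie 1.1 kcal/mol apart, and the 4-nitrophenyl member has the lower barrier.

With the change of level the isopropyl member's barrier moves by -0.3 kcal/mol and the 4-nitrophenyl member's by -0.4 kcal/mol: the gap (the 4-nitrophenyl member's barrier less the isopropyl member's) goes from -1.0 kcal/mol to -1.1 kcal/mol and so moves by 0.1 kcal/mol.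

Taking the counted pairs of the class together, 136 pairs of 109 reactions, a gap moves by 0.2 kcal/mol in the median where a barrier moves by 0.5 kcal/mol (sizes alone), and by 0.4 kcal/mol or less in eight pairs of ten; among the 70 pairs with a called gap at B3LYP-D3(BJ)/def2-SVP the order is the same at B3LYP-D3(BJ)/def2-TZVP for 67, the other way round for none and too close to call for 3; the count takes in this pair too.

With a further pair of the class in view, the gap at B3LYP-D3(BJ)/def2-SVP carries over to B3LYP-D3(BJ)/def2-TZVP as it is, within 0.4 kcal/mol in eight cases of ten; a barrier by itself moves by 0.5 kcal/mol in the median, at least twice as far as a gap (0.2 kcal/mol); these numbers are on the change of level alone, not on how true either level is.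

With 0.1 kcal/mol, the move of this pair's gap lies within the allowance of 0.4 kcal/mol; and an order that cannot be called at B3LYP-D3(BJ)/def2-SVP is called at B3LYP-D3(BJ)/def2-TZVP: the lower barrier is the 4-nitrophenyl member's.

How often such an estimate holds was counted on some computed cases of the class; for further cases it may hold less often.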